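At the reactant end of the path, before any bond has started to change, the two partners stand as on the left of this scheme: `CCC[NH2+:9][BH3-:3].C[C@@H](Br)[CH:6]=[O:7]>>CCC[NH:9][BH2:3].C[C@@H](Br)[CH2:6][OH:7]`. One partner is `[BH3-:3][NH2+:9]CCC`, with a propyl chain on N9 and with N9 joined to B3. N9 holds two hydrogens and H9 is one of them; B3 holds three and H3 is one of them. The other partner is `C[C@@H](Br)[CH:6]=[O:7]`, an aldehyde whose C6 is double-bonded to O7. The carbon next to C6 holds a bromine and a methyl group, and the drawing leaves that carbon alone.

As drawn, from left to right, this step is a transfer of two hydrogens from an amine borane to a carbonyl group.

Comparing the two sides of the scheme, H9 moves from N9 to O7 and H3 moves from B3 to C6. So two bonds form, H9-O7 and H3-C6, and two break, H9-N9 and B3-H3. C6-O7 drops to a single bond. On the right stand `C[C@@H](Br)CO`, an alcohol that keeps its bromine, and `[BH2:3][NH:9]CCC`, with B3 and N9 still joined. That is four bonds to keep an eye on in one drawn step, and a drawing gives neither the height of the climb nor the timing.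

Two notes on the numbers. Here what follows is electronic energy at B3LYP-D3(BJ)/def2-SVP in the gas phase, with each barrier counted from the complex of the two partners, wherever nothing else is named. As for the bonds, the bond orders are of Wiberg's kind, in the IAO basis.

Where on the path does the transition state lie? The transition state comes at 50% of the stretch of the path in which the bonds change. How high is the climb to it? The climb comes out as a barrier of 7.3 kcal/mol in electronic energy above the complex of the two partners at B3LYP-D3(BJ)/def2-SVP in the gas phase. A second calculation on the same structures gives a barrier of 10.7 kcal/mol in electronic energy above the complex of the two partners at ωB97M-V/def2-TZVP//B3LYP-D3(BJ)/def2-SVP in the gas phase. How much of the bond change has taken place at the top? The four forming and breaking bonds have made 38% of their change in bond order at the transition state, on average: by that measure (under 40% early, over 60% late) it is early; where it lies on the way, in per cent of the stretch, is another measure.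

For H9 and H3, the two atoms in transit, and their four bonds, 50% of the way along the stretch of the path in which the bonds change, the electronic energy at B3LYP-D3(BJ)/def2-SVP in the gas phase lies 7.3 kcal/mol above the complex of the two partners; H9-O7 measures 1.41 Å (bond order 0.25), H3-C6 measures 1.36 Å (0.45), H9-N9 measures 1.12 Å (0.63), B3-H3 measures 1.39 Å (0.49).

Which has come further at this point, H3-C6 or H9-O7? At the transition state, H3-C6 is further along than H9-O7. And which has moved more, B3-H3 or H9-N9? At the transition state, H9-N9 is less advanced than B3-H3. What of the two bonds at H9: does H9-N9 change and then H9-O7, or do they move as a pair? Along the path H9-O7 and H9-N9 change together. In numbers, H9-O7 reaches half of its change at 57% of the stretch of the path in which the bonds change, and H9-N9 reaches half of its change at 57% of that stretch.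

The two new bonds, H9-O7 and H3-C6, are the ones to look at next. 96% of the way along the stretch of the path in which the bonds change, the electronic energy at B3LYP-D3(BJ)/def2-SVP in the gas phase lies 12.0 kcal/mol below the complex of the two partners; H9-O7 measures 0.98 Å (bond order 0.78), H3-C6 measures 1.11 Å (0.88), H9-N9 measures 1.86 Å (0.08), B3-H3 measures 1.94 Å (0.06). Still, the point at 96% of that stretch is not the path's end: its energy stands 9.4 kcal/mol above the minimum at the product end of the path. The calculation gives a reaction energy that comes to -21.4 kcal/mol in electronic energy between the minima at the two ends of the path at B3LYP-D3(BJ)/def2-SVP in the gas phase.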